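The bond to break in `CC(=O)O[C@:7]1(C)[CH2:8][CH:6]=[N:2]1>>CC(=O)O/[C:7](C)=[N:2]/[CH:6]=[CH2:8]` is C8-C7. C8-C6 rises to a double bond, N2-C7 rises to a double bond, and C6-N2 drops to a single bond. On the left, the four-membered ring is made of C7, C8, C6 and N2. C7 carries the acetoxy group and a methyl group, and both are still on C7 in the product. On the right, the ring is gone: N2 sits in an open chain between C7 and C6, and C8 is a terminal methylene. The stereocentre drawn at C7 is also gone in the product.

The step drawn here, read from left to right, is a four-electron ring opening of a 1-azetine.

As a synthetic chemist, I have three questions about this drawing. How high is the barrier to opening the ring? Does the open chain lie below the ring in energy, or above it? And how much do those two numbers differ when the same structures go to other levels?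

The saddle point and the minima on both sides were optimised at B3LYP-D3(BJ)/def2-SVP, and every other level here is a single point on those geometries. For the energies, unless something else is named, barriers are counted from the reactant at its lowest located minimum and given in electronic energy, in the gas phase, at B3LYP-D3(BJ)/def2-SVP. Opening the ring costs a 28.8 kcal/mol barrier at B3LYP-D3(BJ)/def2-SVP in the gas phase, in electronic energy, above the reactant at its lowest located minimum. For the overall change from ring to chain, the calculation gives a -10.4 kcal/mol reaction energy at B3LYP-D3(BJ)/def2-SVP in the gas phase, in electronic energy, between the reactant and the product, each at its lowest located minimum.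

Now I swap the basis set alone. This single point gives a 29.8 kcal/mol barrier at B3LYP-D3(BJ)/6-31G(d)//B3LYP-D3(BJ)/def2-SVP in the gas phase, in electronic energy, above the reactant at its lowest located minimum. The ring-to-chain change comes out as a -8.5 kcal/mol reaction energy at B3LYP-D3(BJ)/6-31G(d)//B3LYP-D3(BJ)/def2-SVP in the gas phase, in electronic energy, between the reactant and the product, each at its lowest located minimum.

Next I stay on that basis set and move to a level with another functional. Here the ring opening shows a 33.9 kcal/mol barrier at M06-2X/6-31G(d)//B3LYP-D3(BJ)/def2-SVP in the gas phase, in electronic energy, above the reactant at its lowest located minimum. The same level gives a -4.3 kcal/mol reaction energy at M06-2X/6-31G(d)//B3LYP-D3(BJ)/def2-SVP in the gas phase, in electronic energy, between the reactant and the product, each at its lowest located minimum. From B3LYP-D3(BJ)/def2-SVP to M06-2X/6-31G(d)//B3LYP-D3(BJ)/def2-SVP the barrier, counted from the reactant at its lowest located minimum, rises by 5.1 kcal/mol; both barriers are in electronic energy in the gas phase.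

The last level returns to the basis set of the optimisation, with a third functional. The ring opening now shows a 34.0 kcal/mol barrier at ωB97X-D/def2-SVP//B3LYP-D3(BJ)/def2-SVP in the gas phase, in electronic energy, above the reactant at its lowest located minimum. For the ring-to-chain change, this single point has a -4.6 kcal/mol reaction energy at ωB97X-D/def2-SVP//B3LYP-D3(BJ)/def2-SVP in the gas phase, in electronic energy, between the reactant and the product, each at its lowest located minimum. From B3LYP-D3(BJ)/def2-SVP to ωB97X-D/def2-SVP//B3LYP-D3(BJ)/def2-SVP the barrier, counted from the reactant at its lowest located minimum, rises by 5.2 kcal/mol; both barriers are in electronic energy in the gas phase.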